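In `[H]/N=C1/C[O:6][C@H:5]([CH3:3])[O:2]1` the reacting centre is C5, a ring carbon that carries the hydrogen H5 and a methyl group, whose carbon is C3, and that stands between the two ring oxygens O2 and O6. The molecule is a five-membered ring made up of O2, C5, O6, a methylene carbon bonded to O6, and a carbon bonded to O2 that bears an imine group. C5 is a stereocentre as drawn, with four different neighbours: H5, C3, O2 and O6. The imine nitrogen bears one hydrogen, and the reactant carries no formal charges. The whole step is `[H]/N=C1/C[O:6][C@H:5]([CH3:3])[O:2]1>>[H]/N=C1/C[O+:6]=[C-:5][O:2]1.[CH4:3]`. Its class: steps of two public data sets, computed anew, in which bonds between the same elements form, break and change their order in the same pattern. Three of the bonds that change involve the hydrogen and the methyl group on C5. C5-H5 breaks and C3-C5 breaks, which takes both substituents off C5, and C3-H5 forms, which joins them as methane, `[CH4:3]`. At the saddle point H5, C3 and C5 form a ring of three atoms, and the bonds from C5 to O2 and O6 lie outside it. The other product, `[H]/N=C1/C[O+:6]=[C-:5][O:2]1`, keeps its five-membered ring with the imine group and the methylene carbon in place. What is new in it is C5, which has two neighbours, O2 and O6, and carries neither hydrogen nor methyl group. C5-O6 rises to a double bond, with a formal positive charge on O6 and a formal negative charge on C5. Both barriers are electronic energies in the gas phase, counted from the minimum at the reactant end of the path, on geometries from B3LYP-D3(BJ)/def2-SVP. This step's barrier is 83.1 kcal/mol at B3LYP/def2-SVP and 82.9 kcal/mol at B3LYP-D3(BJ)/def2-SVP: it moves by -0.2 kcal/mol. Over 223 steps of the class, computed alike, that change has a median of -0.3 kcal/mol; its middle eight tenths run from -0.6 kcal/mol to +0.2 kcal/mol: this step lies inside that span. A small median move, -0.3 kcal/mol: what counts on a next step of this class computed alike is the allowance, 0.5 kcal/mol around the barrier at B3LYP/def2-SVP with the median added: it held in eight of ten or more of these steps. For this step too the sum came within the allowance: 82.8 kcal/mol, 0.1 kcal/mol from its barrier at B3LYP-D3(BJ)/def2-SVP; with nothing added the two barriers lie 0.2 kcal/mol apart; this step is one of the 223 steps counted.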